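Read as drawn, `[CH:7]#[N+:6][NH-:2]` is a chain of three heavy atoms, with a formal positive charge on N6 and a formal negative charge on N2. Its two ends, C7 and N2, each carry one hydrogen and no other group. Its partner `c1cc([C:8]#[CH:5])co1` has a carbon-carbon triple bond between C8 and C5. C5 bears one hydrogen, while C8 bears the furan ring, a ring of five atoms with one oxygen among them. C8 is the substituted carbon in the names of the two paths.

Which end of the chain meets C8? The path called substituted carbon at carbon joins C7 to C8 and N2 to C5: `[CH:7]#[N+:6][NH-:2].c1cc([C:8]#[CH:5])co1>>c1cc(-[c:8]2[cH:7][n:6][nH:2][cH:5]2)co1`. The path called substituted carbon at nitrogen joins C7 to C5 and N2 to C8: `[CH:7]#[N+:6][NH-:2].c1cc([C:8]#[CH:5])co1>>c1cc(-[c:8]2[nH:2][n:6][cH:7][cH:5]2)co1`. In both, two bonds form, a new ring of five atoms closes from C7, N6, N2, C5 and C8, and the furan ring stays on C8.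

The forecaster reasoned that the filled frontier orbital of the chain would be concentrated on C7. The forecaster expected the empty orbital of the triple bond to be largest on C5, with the furan ring pushing density onto C8, but was probably mistaken about that push, since a donor ring sends density mainly to the far carbon, C5. The forecaster argued that the best orbital match would pair C7 with C5 and leave N2 to close onto C8. The forecaster expected that the substituted carbon at nitrogen path would have the lower barrier. The forecaster reasoned that the furan ring would be a mild donor, and it judged that the gap between the two barriers would come to a figure that it named.

For what follows, the level is ωB97M-V/def2-TZVP//B3LYP-D3(BJ)/def2-SVP in the gas phase, the energies are given in electronic energy and a barrier is counted from the separated molecules, unless something else is named. As to direction, the blind forecast that the substituted carbon at nitrogen path would have the lower barrier holds: the barrier in electronic energy above the separated molecules at ωB97M-V/def2-TZVP//B3LYP-D3(BJ)/def2-SVP in the gas phase on the substituted carbon at carbon path, 10.7 kcal/mol, is higher than that on the substituted carbon at nitrogen path, 9.1 kcal/mol. The blind forecast of 2.0 kcal/mol for the gap by which the substituted carbon at nitrogen path would lie below the other, both barriers taken in electronic energy above the separated molecules at ωB97M-V/def2-TZVP//B3LYP-D3(BJ)/def2-SVP in the gas phase, came out 0.4 kcal/mol too large, which counts as a hit.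

The two barriers belong to two transition states, and at each of them the reacting atoms form a ring of five atoms. Charges are IAO charges and bond orders are Wiberg bond orders in the IAO basis, at B3LYP-D3(BJ)/def2-SVP. For the pairing of C7 with C8, the optimised structure shows 2.37 Å for C7-C8 and 2.34 Å for N2-C5 at the transition state of the substituted carbon at carbon path. N2-C5 and C7-C8 are about equally far along at the transition state of the substituted carbon at carbon path. For the pairing of C7 with C5, the optimised structure shows 2.30 Å for C7-C5 and 2.49 Å for N2-C8 at the transition state of the substituted carbon at nitrogen path. At the transition state of the substituted carbon at nitrogen path, C7-C5 and N2-C8 are about equally far along. As for position along the path, the transition state is early in both paths.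

Setting the two barriers side by side, the substituted carbon at nitrogen path is favoured over the substituted carbon at carbon path, of the paths computed. In the calculation, the barrier in electronic energy above the separated molecules at ωB97M-V/def2-TZVP//B3LYP-D3(BJ)/def2-SVP in the gas phase of the substituted carbon at nitrogen path lies 1.6 kcal/mol below that of the substituted carbon at carbon path.

What, then, can be said of the charges at the two saddle points? On the ends of the chain, the two paths are about the same in the charge on C7 and the charge on N2, all at the transition state. The atoms to read next are the two carbons of the former triple bond. For the pairing of C7 with C8, these carry -0.06 e on C8 at the transition state of the substituted carbon at carbon path and -0.21 e on C5. For the pairing of C7 with C5, they carry -0.23 e on C5 at the transition state of the substituted carbon at nitrogen path and -0.03 e on C8.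

The two products remain to be compared. For these, the reaction energy in electronic energy between the separate, relaxed molecules of the two sides at ωB97M-V/def2-TZVP//B3LYP-D3(BJ)/def2-SVP in the gas phase on the substituted carbon at carbon path, -109.9 kcal/mol, and that on the substituted carbon at nitrogen path, -110.9 kcal/mol, are about the same. One further pair of barriers can be set beside the first. The barrier in electronic energy above the separated molecules at B3LYP-D3(BJ)/def2-SVP in the gas phase on the substituted carbon at nitrogen path, 5.8 kcal/mol, is lower than that on the substituted carbon at carbon path, 8.1 kcal/mol.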